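What does "the barrier" of the step `CC(C)[N:1]=[N+:7]=[N-:3].C[C:5](C)=[CH:9]CC#N>>CC(C)[N:1]1[N:7]=[N:3][C@@H:9](CC#N)[C:5]1(C)C` come to, and how far does its value depend on the way it is quoted?

The left-hand molecule is a chain of three nitrogens, N1, N7 and N3. N1 carries an isopropyl group, N7 bears the formal positive charge, and N3 stands at the open end of the chain with the formal negative charge. In the partner, C5 and C9 are joined by the double bond. C5 carries two methyl groups and no hydrogen, whereas C9 carries one hydrogen and a cyanomethyl group. On the right, N1 is bonded to C5 and N3 to C9, so two bonds form: N1-C5 and N3-C9. They close a ring of five atoms, running N1, N7, N3, C9, C5. In that ring, C5-C9 drops to a single bond, and N1-N7 drops to a single bond. The isopropyl group, both methyl groups and the cyanomethyl group stay on the atoms that carried them.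

The step drawn here, read from left to right, is a 1,3-dipolar cycloaddition of an azide to an alkene.

Three questions are open. How high is the saddle point between the two ends? How does that value change from one level of theory to another? What does a change of medium do to it?

Unless something else is named, an energy here is an electronic energy at ωB97M-V/def2-TZVP on geometries from B3LYP-D3(BJ)/def2-SVP in the gas phase and a barrier is counted from the separated molecules. For the saddle point of this step, the calculation arrives at a barrier that comes to 19.0 kcal/mol in electronic energy above the separated molecules at ωB97M-V/def2-TZVP//B3LYP-D3(BJ)/def2-SVP in the gas phase.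

One saddle point carries several numbers: with the saddle point and the minima on both sides kept as optimised at B3LYP-D3(BJ)/def2-SVP, the barrier in electronic energy above the separated molecules in the gas phase comes to 11.9 kcal/mol at B3LYP-D3(BJ)/def2-SVP, 17.0 kcal/mol at PBE0-D3(BJ)/def2-TZVP, 21.6 kcal/mol at ωB97X-D/def2-TZVP and 19.0 kcal/mol at ωB97M-V/def2-TZVP. Set against the geometry's own level, in electronic energy in the gas phase, the change from B3LYP-D3(BJ)/def2-SVP to PBE0-D3(BJ)/def2-TZVP//B3LYP-D3(BJ)/def2-SVP raises the barrier, counted from the separated molecules, by 5.1 kcal/mol. Next in line, in electronic energy in the gas phase, the change from B3LYP-D3(BJ)/def2-SVP to ωB97X-D/def2-TZVP//B3LYP-D3(BJ)/def2-SVP raises the barrier, counted from the separated molecules, by 9.7 kcal/mol.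

The medium comes last, with two solvents and two models for each. One solvent comes up here: going from the gas phase to a conductor-like polarizable continuum model of acetonitrile at B3LYP-D3(BJ)/def2-SVP, in electronic energy, raises the barrier, counted from the separated molecules, by 2.5 kcal/mol. With the other model for that solvent, going from the gas phase to the SMD (solvation model based on density) continuum model of acetonitrile at B3LYP-D3(BJ)/def2-SVP, in electronic energy, raises the barrier, counted from the separated molecules, by 1.4 kcal/mol. The second solvent receives the same treatment: going from the gas phase to a conductor-like polarizable continuum model of toluene at B3LYP-D3(BJ)/def2-SVP, in electronic energy, raises the barrier, counted from the separated molecules, by 1.5 kcal/mol, while going from the gas phase to the SMD (solvation model based on density) continuum model of toluene at B3LYP-D3(BJ)/def2-SVP, in electronic energy, moves the barrier, counted from the separated molecules, by 0.6 kcal/mol: the two values count as about the same.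

Where does the step lead once the ring has closed? The step has a reaction energy that comes to -20.0 kcal/mol in electronic energy between the minima at the two ends of the path at B3LYP-D3(BJ)/def2-SVP in the gas phase. The path shows a reaction energy that comes to -24.8 kcal/mol in electronic energy between the minima at the two ends of the path at ωB97M-V/def2-TZVP//B3LYP-D3(BJ)/def2-SVP in the gas phase.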